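How do I read this step from its structures, and how high is its barrier?

Begin with the groups on the chain in `C[C:1]#[N+:2][C-:5](C1CC1)[C:4](C)=[O:9]>>C[c:1]1[n:2][c:5](C2CC2)[c:4](C)[o:9]1`. On the left, C1 carries a methyl group and is triple-bonded to N2, which bears a formal positive charge. N2 is joined to C5, which bears a formal negative charge and a cyclopropyl ring. C5 is joined to C4, the carbonyl carbon of an acetyl group: C4 carries the second methyl group and a double bond to O9. So the reacting atoms form an open chain that runs C1, N2, C5, C4, O9, with a carbon at one end and an oxygen at the other.

Now look at the right-hand side. O9 is bonded to C1 there, so the chain has closed on itself. The product has a five-membered ring that holds one oxygen and one nitrogen, and its formal charges are gone. The cyclopropyl ring stays on C5, and the two methyl groups stay on C1 and C4.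

Count what has to change. One bond forms, C1-O9, and none breaks. The remaining changes are changes of bond order, and they belong to the same step. The question that remains is how high the barrier to this ring closure stands.

Each number in a solvent rests on single points at the gas-phase geometries, in electronic energy at B3LYP-D3(BJ)/def2-SVP, and is set against the gas phase; the barrier is counted from the minimum at the reactant end of the path; up to 0.5 kcal/mol counts as about the same.

For the ring closure, the calculation finds a barrier of 2.3 kcal/mol in the gas phase.

In acetonitrile the conductor-like model raises the barrier by 1.4 kcal/mol and SMD raises it by 1.4 kcal/mol.

In toluene the conductor-like model raises the barrier by 0.7 kcal/mol and SMD raises it by 1.0 kcal/mol.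

In the conductor-like model the barrier comes out 0.7 kcal/mol higher in acetonitrile than in toluene.

The charges are IAO charges.

The labelled atoms are C1, N2, C5, C4 and O9 of the chain as drawn; at them C1-O9 forms, C1-N2 drops to a double bond, C4-O9 drops to a single bond, and C5-C4 rises to a double bond.

The labelled atoms bear about as much charge, whatever its sign, at the transition state as at the reactant end of the path.

Take 100 steps computed alike whose labelled atoms bear about as much charge, signs aside, at the transition state: acetonitrile in the conductor-like model lowers the barrier in 46 of them, leaves it about the same in 36 and raises it in 18; this step is among the 18 with the higher barrier; in SMD acetonitrile raises this step's barrier.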